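Which bonds have to be made here, and which give way? Reading the labelled equation `C=C[C:3]#[N+:2][O-:5].O=C[C:6](Cl)=[CH2:9]>>C=C[C:3]1=[N:2][O:5][C@@:6](Cl)(C=O)[CH2:9]1`, C3-C9 forms and O5-C6 forms. C3-N2, drawn triple in `C=C[C:3]#[N+:2][O-:5]`, is drawn double in the product. C9-C6, drawn double in `O=C[C:6](Cl)=[CH2:9]`, drops to a single bond. The drawn product `C=C[C:3]1=[N:2][O:5][C@@:6](Cl)(C=O)[CH2:9]1` holds a ring in which C6 carries the chlorine atom and the aldehyde group. At the saddle point the reacting atoms form a ring of five atoms, with the aldehyde's carbonyl group s-cis to the reacting C9-C6 double bond.

What has to be known before any height is quoted? The convention, and so: what follows is electronic energy at B3LYP-D3(BJ)/def2-SVP in the gas phase wherever nothing else is named, with each barrier counted from the separated molecules. The saddle point and the minima on both sides were optimised at that level; every other level named below is a single point on those structures.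

How far does the barrier of this one step depend on the level named with it? The sceptic asks for the shifts, level by level, starting with the level that shares the name of the geometry's own. In the calculation, going from B3LYP-D3(BJ)/def2-SVP to B3LYP/def2-SVP//B3LYP-D3(BJ)/def2-SVP, in electronic energy in the gas phase, raises the barrier, counted from the separated molecules, by 6.9 kcal/mol. What of the next family of names, with two basis sets? Here going from B3LYP-D3(BJ)/def2-SVP to M06-2X/6-31G(d)//B3LYP-D3(BJ)/def2-SVP, in electronic energy in the gas phase, raises the barrier, counted from the separated molecules, by 4.4 kcal/mol. With the other basis set, going from B3LYP-D3(BJ)/def2-SVP to M06-2X/6-311+G(d,p)//B3LYP-D3(BJ)/def2-SVP, in electronic energy in the gas phase, raises the barrier, counted from the separated molecules, by 5.9 kcal/mol. Two levels remain. For one of them, going from B3LYP-D3(BJ)/def2-SVP to PBE0-D3(BJ)/def2-TZVP//B3LYP-D3(BJ)/def2-SVP, in electronic energy in the gas phase, raises the barrier, counted from the separated molecules, by 2.2 kcal/mol. For the other, going from B3LYP-D3(BJ)/def2-SVP to ωB97X-D/6-311+G(d,p)//B3LYP-D3(BJ)/def2-SVP, in electronic energy in the gas phase, raises the barrier, counted from the separated molecules, by 5.9 kcal/mol.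

Shifts alone give no height. Where does each level place the saddle point? The geometry's own level yields a 4.1 kcal/mol barrier in electronic energy above the separated molecules at B3LYP-D3(BJ)/def2-SVP in the gas phase. The single points then come in the same order. The computed value is an 11.0 kcal/mol barrier in electronic energy above the separated molecules at B3LYP/def2-SVP//B3LYP-D3(BJ)/def2-SVP in the gas phase. Next stands an 8.5 kcal/mol barrier in electronic energy above the separated molecules at M06-2X/6-31G(d)//B3LYP-D3(BJ)/def2-SVP in the gas phase. Beside it stands a 10.0 kcal/mol barrier in electronic energy above the separated molecules at M06-2X/6-311+G(d,p)//B3LYP-D3(BJ)/def2-SVP in the gas phase. Then there is a 6.4 kcal/mol barrier in electronic energy above the separated molecules at PBE0-D3(BJ)/def2-TZVP//B3LYP-D3(BJ)/def2-SVP in the gas phase. The list of heights closes with a 10.0 kcal/mol barrier in electronic energy above the separated molecules at ωB97X-D/6-311+G(d,p)//B3LYP-D3(BJ)/def2-SVP in the gas phase.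

And what lies on the product side? The optimised structures give a reaction energy of -44.2 kcal/mol in electronic energy between the separate, relaxed molecules of the two sides at B3LYP-D3(BJ)/def2-SVP in the gas phase. The single points return a reaction energy of -38.0 kcal/mol in electronic energy between the separate, relaxed molecules of the two sides at B3LYP/def2-SVP//B3LYP-D3(BJ)/def2-SVP in the gas phase. Then comes a reaction energy of -53.7 kcal/mol in electronic energy between the separate, relaxed molecules of the two sides at M06-2X/6-31G(d)//B3LYP-D3(BJ)/def2-SVP in the gas phase. With the other basis set one finds a reaction energy of -50.3 kcal/mol in electronic energy between the separate, relaxed molecules of the two sides at M06-2X/6-311+G(d,p)//B3LYP-D3(BJ)/def2-SVP in the gas phase. There follows a reaction energy of -48.5 kcal/mol in electronic energy between the separate, relaxed molecules of the two sides at PBE0-D3(BJ)/def2-TZVP//B3LYP-D3(BJ)/def2-SVP in the gas phase. The remaining entry is a reaction energy of -48.4 kcal/mol in electronic energy between the separate, relaxed molecules of the two sides at ωB97X-D/6-311+G(d,p)//B3LYP-D3(BJ)/def2-SVP in the gas phase.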